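`FC(F)(F)[C:2](=[NH:4])[O:8][CH2:9]/[CH:3]=[CH:1]\c1ccoc1`

C2 carries the trifluoromethyl group and is bonded to both N4 and O8. C9 is a methylene linking O8 to the alkene carbon C3. C1, at the far end of that alkene, carries a furan ring. The step as drawn is `FC(F)(F)[C:2](=[NH:4])[O:8][CH2:9]/[CH:3]=[CH:1]\c1ccoc1>>FC(F)(F)[C:2]([NH:4][C@@H:1](c1ccoc1)[CH:3]=[CH2:9])=[O:8]`.

The step drawn here, read from left to right, is a [3,3]-sigmatropic rearrangement of an allylic imidate to an amide (the Overman type).

N4-C1 forms and O8-C9 breaks. C3-C1 drops to a single bond, and C9-C3 rises to a double bond. C2-O8 rises to a double bond, and N4-C2 drops to a single bond. At the saddle point the reacting atoms form a ring of six atoms in a chair shape.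

The forecaster reasoned that the trifluoromethyl group would make N4 a poorer donor and also weaken O8-C9. The forecaster judged that these two effects would leave the barrier near that of a plain allylic imidate. The forecaster expected the furan ring on C1 to donate into partial positive charge there and so lower the barrier somewhat. The forecaster argued that turning the imidate into an amide should release a good deal of energy. It reasoned that the lost conjugation between alkene and furan ring should work against this, along with the less substituted alkene. The forecaster concluded that the step should still run clearly downhill.

The setting, unless another is named: electronic energy, ωB97M-V/def2-TZVP//B3LYP-D3(BJ)/def2-SVP, the gas phase, with a barrier measured from the reactant at its lowest located minimum.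

For the bare climb, the calculation has a barrier of 37.7 kcal/mol in electronic energy above the reactant at its lowest located minimum at ωB97M-V/def2-TZVP//B3LYP-D3(BJ)/def2-SVP in the gas phase. As to the height of that climb, the blind forecast of 27.0 kcal/mol for the barrier in electronic energy above the reactant at its lowest located minimum at ωB97M-V/def2-TZVP//B3LYP-D3(BJ)/def2-SVP in the gas phase was 10.7 kcal/mol too low.

Zero-point energy is the vibrational energy that a molecule keeps even in its lowest state. Adding it brings a barrier of 36.0 kcal/mol in electronic energy with zero-point energy above the reactant at its lowest located minimum at ωB97M-V/def2-TZVP//B3LYP-D3(BJ)/def2-SVP in the gas phase. Going from electronic energy to electronic energy with zero-point energy at B3LYP-D3(BJ)/def2-SVP in the gas phase lowers the barrier, counted from the reactant at its lowest located minimum, by 1.7 kcal/mol.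

The next kind of energy is enthalpy, with a barrier of 35.8 kcal/mol in enthalpy above the reactant at its lowest located minimum at ωB97M-V/def2-TZVP//B3LYP-D3(BJ)/def2-SVP in the gas phase. Going from electronic energy to enthalpy at B3LYP-D3(BJ)/def2-SVP in the gas phase lowers the barrier, counted from the reactant at its lowest located minimum, by 1.9 kcal/mol.

Free energy comes next, and the saddle point stands at a barrier of 37.1 kcal/mol in free energy (harmonic, 1 atm) above the reactant at its lowest located minimum at ωB97M-V/def2-TZVP//B3LYP-D3(BJ)/def2-SVP in the gas phase. Going from electronic energy to free energy (harmonic, 1 atm) at B3LYP-D3(BJ)/def2-SVP in the gas phase moves the barrier, counted from the reactant at its lowest located minimum, by 0.6 kcal/mol: the two values count as about the same.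

The treatment of the low modes gives a barrier of 36.7 kcal/mol in free energy (low modes after Grimme, 1 atm) above the reactant at its lowest located minimum at ωB97M-V/def2-TZVP//B3LYP-D3(BJ)/def2-SVP in the gas phase. Changing the standard state gives a barrier of 37.1 kcal/mol in free energy (harmonic, 1 M) above the reactant at its lowest located minimum at ωB97M-V/def2-TZVP//B3LYP-D3(BJ)/def2-SVP in the gas phase and a barrier of 36.7 kcal/mol in free energy (low modes after Grimme, 1 M) above the reactant at its lowest located minimum at ωB97M-V/def2-TZVP//B3LYP-D3(BJ)/def2-SVP in the gas phase.

So far the count has started from the reactant at its lowest located minimum. The path itself starts from a minimum of its own. Counted from there, the same saddle point has a barrier of 27.9 kcal/mol in electronic energy above the minimum at the reactant end of the path at ωB97M-V/def2-TZVP//B3LYP-D3(BJ)/def2-SVP in the gas phase.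

Now to where the step leads. The step ends with a reaction energy of -14.5 kcal/mol in electronic energy between the reactant and the product, each at its lowest located minimum at ωB97M-V/def2-TZVP//B3LYP-D3(BJ)/def2-SVP in the gas phase. The blind forecast of -16.0 kcal/mol for the reaction energy in electronic energy between the reactant and the product, each at its lowest located minimum at ωB97M-V/def2-TZVP//B3LYP-D3(BJ)/def2-SVP in the gas phase was 1.5 kcal/mol too low, which counts as a hit. The path has a reaction energy of -24.4 kcal/mol in electronic energy between the minima at the two ends of the path at ωB97M-V/def2-TZVP//B3LYP-D3(BJ)/def2-SVP in the gas phase. The calculation also has a reaction energy of -25.4 kcal/mol in electronic energy between the minima at the two ends of the path at B3LYP-D3(BJ)/def2-SVP in the gas phase.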